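`C[C:6](O)=[O:7].C/[CH:1]=[CH:9]/N`

The four reacting atoms C6, O7, C9 and C1 make up the ring at the saddle point of the step `C[C:6](O)=[O:7].C/[CH:1]=[CH:9]/N>>C[C@:6]1(O)[O:7][C@@H:9](N)[C@@H:1]1C`. The bonds that change in this step: a carbon-carbon bond forms, a carbon-oxygen bond forms, a carbon-carbon double bond becomes a single bond and a carbon-oxygen double bond becomes a single bond; the members of its class, steps that start from two molecules, drawn from a public data set and recomputed here, share this pattern. For the class it counts which bonds change and which of them share an atom, nothing else in the molecules; no member has more than 10 non-hydrogen atoms. Acetic acid is one reactant. Its carboxyl carbon C6 carries a methyl group and a hydroxyl group, and O7 is its carbonyl oxygen, joined to C6 by the double bond. The other reactant is an enamine with a primary amino group, a propene chain that bears this group on a carbon of its double bond. Of the two alkene carbons, C9 carries the amino group and one hydrogen, and C1 carries a methyl group and one hydrogen. The amino group and the methyl group stand trans across the C9-C1 double bond as drawn. Two bonds form between the molecules: C6-C1 joins the carboxyl carbon to the methyl-bearing alkene carbon, and O7-C9 joins the carbonyl oxygen to the amino-bearing alkene carbon. The C9-C1 bond drops to a single bond, and the C6-O7 bond drops to a single bond. The product holds a new oxetane ring with O7 as its oxygen: C6 is now a saturated ring carbon bearing the hydroxyl and methyl groups, C9 bears the amino group, and C1 bears the methyl group. The product is drawn with a defined configuration at each of C6, C9 and C1. In this class two molecules meet at the saddle point; its barriers here are measured from the separated molecules, at B3LYP-D3(BJ)/def2-SVP, on that level's own geometries and harmonic frequencies, each gas ideal at 1 atm, 298.15 K. The Gibbs free energy of activation is the electronic barrier plus the changes in zero-point energy and thermal enthalpy, plus the entropy term, which is minus the temperature times the change in entropy. This step's barrier goes from 39.6 kcal/mol in electronic energy to 54.3 kcal/mol in free energy: by +14.7 kcal/mol. +14.4 kcal/mol is the entropy term by itself: where two molecules moved and turned freely, one unit does so at the saddle point, and the rest has become vibration. Over 181 counted steps of the class: a median correction of +13.7 kcal/mol, +12.1 kcal/mol to +15.3 kcal/mol for four in five; this step's correction lies inside that range. A margin of 1.6 kcal/mol around the electronic barrier plus 13.7 kcal/mol took in at least four in five of these steps: keep it for a further step. This step's own sum, 53.3 kcal/mol, misses the computed 54.3 kcal/mol by 1.0 kcal/mol: inside the margin.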